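Look at `[CH:3]1=[C:7](C2OCCO2)[CH2:6]O[CH2:5]1` as drawn, and you see a five-membered ring with one oxygen. A second five-membered ring, with two oxygens, is attached to it as a substituent. That substituent stands on C7, and C7 is double-bonded to C3. Which atoms react? C5 and C6, the two carbons next to the ring oxygen, each carrying two hydrogens. C6 is a direct neighbour of the substituted carbon C7, while C5 is bonded to C3.

What has to change? The C5-H5 bond breaks, the H6-C6 bond breaks and the new H6-H5 bond forms, so the ring gives off a hydrogen molecule. C6-C7 rises to a double bond, C3-C5 rises to a double bond and C7-C3 drops to a single bond. You arrive at `c1cc(C2OCCO2)co1` and `[H][H]`.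

Where do the geometries come from? The saddle point and the minima on both sides were optimised at B3LYP-D3(BJ)/def2-SVP, and every other level is a single point on those geometries. So two questions are open. How high is this barrier at each level? And how far apart do the numbers lie?

For the energies, the level is B3LYP-D3(BJ)/def2-SVP in the gas phase and the energies are given in electronic energy, unless something else is named; a barrier is counted from the reactant at its lowest located minimum. The calculation finds a 51.1 kcal/mol barrier in electronic energy above the reactant at its lowest located minimum at B3LYP-D3(BJ)/def2-SVP in the gas phase. What do the other two levels give? First comes a 55.3 kcal/mol barrier in electronic energy above the reactant at its lowest located minimum at M06-2X/6-311+G(d,p)//B3LYP-D3(BJ)/def2-SVP in the gas phase. Then comes a 54.1 kcal/mol barrier in electronic energy above the reactant at its lowest located minimum at ωB97X-D/def2-SVP//B3LYP-D3(BJ)/def2-SVP in the gas phase.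

And the energy between the two sides of the step? Here you start from a reaction energy of 13.1 kcal/mol in electronic energy between the separate, relaxed molecules of the two sides at B3LYP-D3(BJ)/def2-SVP in the gas phase. Next stands a reaction energy of 14.3 kcal/mol in electronic energy between the separate, relaxed molecules of the two sides at M06-2X/6-311+G(d,p)//B3LYP-D3(BJ)/def2-SVP in the gas phase. The third entry is a reaction energy of 15.6 kcal/mol in electronic energy between the separate, relaxed molecules of the two sides at ωB97X-D/def2-SVP//B3LYP-D3(BJ)/def2-SVP in the gas phase.

Now return to the barrier and take the levels in the same order. How far does each stand from the level of the geometries? In electronic energy in the gas phase, the change from B3LYP-D3(BJ)/def2-SVP to M06-2X/6-311+G(d,p)//B3LYP-D3(BJ)/def2-SVP raises the barrier, counted from the reactant at its lowest located minimum, by 4.2 kcal/mol. For the remaining level, in electronic energy in the gas phase, the change from B3LYP-D3(BJ)/def2-SVP to ωB97X-D/def2-SVP//B3LYP-D3(BJ)/def2-SVP raises the barrier, counted from the reactant at its lowest located minimum, by 3.0 kcal/mol.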